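On seeing `CC(C)(C)[N+](C)(N)[O-]` beside `CN(N)OC(C)(C)C`, the forecaster thought of a shift of the tert-butyl carbon from the positively charged nitrogen to the negatively charged oxygen next to it. The labelled reaction is `C[C:3](C)(C)[N+:8](C)(N)[O-:5]>>C[C:3](C)(C)[O:5][N:8](C)N`. Read off the drawn structures, C3-N8 breaks and C3-O5 forms. N8 and O5 are bonded to each other on both sides, so the three reacting atoms make up a three-membered ring at the saddle point.

The forecaster pictured C3 as partially bonded to both N8 and O5 at the transition state. It reasoned that a carbon bearing three methyl groups could carry partial radical or cationic character as its bond to nitrogen loosened, and that this should bring the barrier down. The forecaster argued that the lone pair of the amino group on N8 would assist the departure of the carbon, and that the barrier should therefore be moderate. The forecaster judged that trading a charge-separated reactant for a neutral product with a strong carbon-oxygen bond would release much energy. It inferred that the transition state should for that reason be early. The breaking bond was expected to be stretched substantially, and the forming bond was expected to be the more extended of the two.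

The geometry of the saddle point comes before any energy. The calculation gives C3-O5 at 2.11 Å and C3-N8 at 2.07 Å at the transition state. For the electronic side of that same structure a convention is needed: by bond order is meant the Wiberg bond order in the IAO basis, by charge the IAO charge, at B3LYP-D3(BJ)/def2-SVP on the data set's geometries. The calculation then gives C3-O5 with a bond order of 0.30 at the transition state and C3-N8 with a bond order of 0.32. On the share of its change that each bond shows there: C3-O5 stands at 27% of its change in bond order, and C3-N8 stands at 62% of its change in bond order. The comparison of the two bonds at this one structure is stated directly: at the transition state, C3-O5 is less advanced than C3-N8. For the pair as a whole, on average the two forming and breaking bonds stand at 45% of their change in bond order at the transition state. The charges on the three ring atoms complete the description, the calculation giving C3 with a charge of 0.31 e, N8 with a charge of 0.08 e and O5 with a charge of -0.65 e.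

The question of height follows, and a word on conventions belongs here: what follows is electronic energy at B3LYP-D3/TZVP in the gas phase wherever nothing else is named, with each barrier counted from the reactant as the data set optimised it on its own. The energies are the RGD1 data set's own, at B3LYP-D3/TZVP; the set assigned the saddle point to this reaction with a trained classifier and reports no path followed from it at a DFT level; bond orders and charges are ours, at B3LYP-D3(BJ)/def2-SVP on the data set's geometries. What is shown, then, is a saddle point with its two sides as that statement describes them. For the forward direction the calculation gives a 54.4 kcal/mol barrier in electronic energy at B3LYP-D3/TZVP in the gas phase (above the reactant as the data set optimised it on its own). Between the two sides it gives a reaction energy in electronic energy at B3LYP-D3/TZVP in the gas phase (between the molecules of the two sides, each as the data set optimised it on its own) that comes to -16.2 kcal/mol. For the way back it gives a 70.6 kcal/mol reverse barrier in electronic energy at B3LYP-D3/TZVP in the gas phase (above the product as the data set optimised it on its own).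

The verdicts can now be taken item by item. On the forming bond: the blind forecast of 2.15 Å for C3-O5 at the transition state is 0.04 Å longer than the calculated value and counts as a hit. On the breaking bond: the forecast of 2.05 Å for C3-N8 is 0.02 Å shorter than the calculated value and counts as a hit. On the character of the transition state: the blind forecast that the transition state would be early does not hold: the saddle point is central. On the barrier: the blind forecast of 28.0 kcal/mol for the barrier in electronic energy at B3LYP-D3/TZVP in the gas phase (above the reactant as the data set optimised it on its own) lies 26.4 kcal/mol under the calculated value.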